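In `[CH:8]#[N+:3][S-:6].C=CCOC(=O)[CH:9]=[CH2:7]>>C=CCOC(=O)[C@@H:9]1[CH:8]=[N:3][S:6][CH2:7]1` two bonds have to be made, C8-C9 and S6-C7, and the drawing breaks no link between atoms outright. The step drawn here, read from left to right, is a 1,3-dipolar cycloaddition of a nitrile sulfide to an alkene. The nitrile sulfide carries one hydrogen on C8, which is triply bonded to N3; N3 bears the formal positive charge and its terminal neighbour S6 bears the formal negative charge. The alkene partner is allyl acrylate. In it, C9 bears one hydrogen and the ester group, and C7 is a terminal methylene end with two hydrogens. The new bond C8-C9 joins the hydrogen-bearing carbon of the nitrile sulfide to the ester-bearing alkene carbon, and the new bond S6-C7 joins sulfur to the methylene end. C9-C7 drops to a single bond, and C8-N3, drawn triple on the left, is drawn double in the product. The product is a neutral five-membered ring of C9, C8, N3, S6 and C7, with no formal charges. The ester group stands on C9, which is drawn as a stereocentre with one defined configuration.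

A reaction energy is the difference between the separate, relaxed molecules of the two sides; the energies are electronic, in the gas phase; the geometries come from B3LYP-D3(BJ)/def2-SVP and stay the same at both levels. This step's reaction energy is -46.8 kcal/mol at M06-2X/def2-TZVP and -51.8 kcal/mol at ωB97M-V/def2-TZVP, a shift of -5.0 kcal/mol. Over 792 counted steps of this class, the median shift is -6.0 kcal/mol, with eight of ten between -6.6 kcal/mol and -5.3 kcal/mol; this step, one of those counted, lies over that span. For a further step in this class, take 6.0 kcal/mol off its reaction energy at M06-2X/def2-TZVP to estimate the one at ωB97M-V/def2-TZVP, usually to within 0.7 kcal/mol, as far as that span reaches from the median; such a margin covers the move from one level to the other and says nothing of the error left at the second. On this step: -46.8 kcal/mol less 6.0 kcal/mol gives -52.8 kcal/mol, against -51.8 kcal/mol at ωB97M-V/def2-TZVP; 1.0 kcal/mol apart, outside the margin.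

How often such an estimate holds was counted on some computed cases of the class; for further cases it may hold less often.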